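`C/[CH:4]=[CH:1]/[CH:2]=[CH:9]/C#N.N#C[C:3]#[CH:5]>>C[C@@H:4]1[CH:1]=[CH:2][C@H:9](C#N)[C:3](C#N)=[CH:5]1`

`CO/[CH:9]=[CH:2]/[CH:1]=[CH:4]/C.N#C[C:3]#[CH:5]>>CO[C@@H:9]1[CH:2]=[CH:1][C@H:4](C)[CH:5]=[C:3]1C#N`

The pair shown is made of two reactions of a single class: from left to right as drawn, a Diels-Alder reaction with an alkyne as the dienophile each time.

The cyano member and the methoxy member share one left-hand partner, the alkyne C3-C5, with a cyano group on C3. In each, the other left-hand molecule is an open-chain diene, the four-carbon run C4, C1, C2, C9, with a methyl group on C4. The right-hand side of each reaction holds one molecule, a six-membered carbon ring of C4, C1, C2, C9, C3 and C5. Two bonds form that are absent from the left-hand side: C4-C5 and C9-C3. The double bonds C4-C1 and C2-C9 are gone: each drops to a single bond. C1-C2, a single bond on the left-hand side, rises to a double bond. The triple bond C5-C3 stands as a double bond on the right-hand side. The one group that is changed sits on C9: a cyano group in the cyano member, a methoxy group, joined through its oxygen, in the methoxy member. On the left-hand side C9 is a terminal carbon of the diene; on the right-hand side it is a ring carbon. On both sides the group sits directly on an atom whose bonds change, and in the ring that atom is next to C3, the carbon with the cyano group of the alkyne.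

The four numbers rest on the structures optimised at B3LYP-D3(BJ)/def2-SVP, on which the harmonic frequencies are computed at the same level; the four reaction energies are computed at B3LYP-D3(BJ)/def2-SVP for the gas phase; both reaction energies are defined alike: the difference between the separate, relaxed molecules of the two sides, with the left-hand side subtracted; two reaction energies within 1.0 kcal/mol of each other are too close to call; otherwise the more negative one is named as the lower; in the free energies the temperature is 298.15 K and each molecule is an ideal gas at 1 atm; two molecules end as one in both reactions: translation and rotation are given up for vibration, a loss of entropy that the free energy counts and the electronic energy does not. In electronic energy the reaction energy of the cyano member is -55.6 kcal/mol and that of the methoxy member -59.2 kcal/mol; the difference comes to 3.6 kcal/mol, and the lower value belongs to the methoxy member. Taken in free energy, the reaction energy is -38.7 kcal/mol in the cyano member's case and -42.6 kcal/mol in the methoxy member's: a difference of 3.9 kcal/mol, and the methoxy member lies lower. Subtracting the cyano member's reaction energy from the methoxy member's gives the energy of a formal exchange: the methoxy member's reaction forwards, the cyano member's backwards. The cyano member's reaction energy shifts by +16.9 kcal/mol between electronic energy and free energy; the methoxy member's shifts by +16.6 kcal/mol; the difference reads -3.6 kcal/mol in electronic energy and -3.9 kcal/mol in free energy and so changes by 0.3 kcal/mol. From 89 reactions of this class 67 pairs were formed and counted: a reaction energy shifts by 16.5 kcal/mol in the median, a difference by 0.4 kcal/mol (sizes only); eight in ten differences change by 0.6 kcal/mol at most; of 53 pairs with a lower member in electronic energy, that member is still the lower in free energy in 51, the other one in none, and the call is too close in 2; this pair is part of that count. Given a further pair from this class, no correction is applied: the difference in electronic energy is taken over in free energy, and eight times out of ten that misses by 0.6 kcal/mol or less; the ranking is kept in 51 of 53 ranked pairs; for a single reaction energy the median shift is 16.5 kcal/mol, two times the difference's 0.4 kcal/mol or more; the accuracy of the harmonic treatment is not what these counts test. This pair: a change of 0.3 kcal/mol in the difference, within the 0.6 kcal/mol that covers eight pairs in ten; the methoxy member stays the lower member, in electronic energy and in free energy.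

How often such an estimate holds was counted on some computed cases of the class; for further cases it may hold less often.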